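Let us put the reactant on the board: `[H]/N=[CH:9]/[N:8](C)[C:2](N)=[O:7]`. N8 carries a methyl group and two carbon neighbours that matter to us. One is C9, the carbon of the imine arm. The other is C2, which bears an amino group and the double bond to O7. Beside it we draw the product, `[H]/N=[CH:9]/[O:7]/[C:2](N)=[N:8]/C`. Now C9 sits on O7, and N8 keeps only its methyl group and C2.

What has to happen between the two drawings? C9-O7 forms. C9-N8 breaks. C2-N8 rises to a double bond, and C2-O7 drops to a single bond. So the imine carbon walks from nitrogen to oxygen across C2, and the reacting atoms C9, N8, C2 and O7 form a ring of four atoms at the transition state.

How high is the barrier of such a migration? Before we look at this case's own calculation, we ask what a set of related reactions can tell us.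

The members of the class share this much: C9-O7 forms, C9-N8 breaks, and C2-N8 and C2-O7 change their bond order, from one reactant molecule, in the RGD1 data set, computed anew at B3LYP-D3(BJ)/def2-SVP. Nothing else is shared by rule. The numbers of the class are counted over the 41 reactions of this class from the RGD1 data set that we have computed anew, each with a path of our own that joins its two ends.

A word on conventions before the energies come: the level is ωB97M-V/def2-TZVP//B3LYP-D3(BJ)/def2-SVP in the gas phase and the energies are given in electronic energy, unless something else is named; a barrier is counted from the minimum at the reactant end of the path.

How close does such a card come when it is tried on its own members? The test gives a mean absolute error of 9.2 kcal/mol for the card's own estimate of the barrier in electronic energy (the median of the other members), each member left out in turn. We keep that number on the side of the board.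

Now the anchor itself. Over those reactions the calculations yield a median barrier of the class of 54.4 kcal/mol in electronic energy above the minimum at the reactant end of the path. That is a median, and it is not this reaction's barrier.

What does the card say for our molecule? Here the class card's estimate of 53.3 kcal/mol for the barrier in electronic energy above the minimum at the reactant end of the path at ωB97M-V/def2-TZVP//B3LYP-D3(BJ)/def2-SVP in the gas phase, made without this reaction, came out 6.2 kcal/mol too low.

This reaction's own saddle point was located too, and for it we write down a 59.5 kcal/mol barrier in electronic energy above the minimum at the reactant end of the path at ωB97M-V/def2-TZVP//B3LYP-D3(BJ)/def2-SVP in the gas phase. Where does the product end up against the reactant? The two ends of the path are separated by a reaction energy of 25.2 kcal/mol in electronic energy between the minima at the two ends of the path at ωB97M-V/def2-TZVP//B3LYP-D3(BJ)/def2-SVP in the gas phase.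

Next we turn to the geometry of the four-atom ring. How long are the two bonds to C9 at the saddle points of the related reactions? For the forming bond the card has a median C9-O7 length of 1.79 Å at the transition states of the class, bracketed by a 10th-percentile C9-O7 length of 1.51 Å and a 90th-percentile C9-O7 length of 2.01 Å. For the breaking bond it has a median C9-N8 length of 1.93 Å, with a 10th-percentile C9-N8 length of 1.72 Å.

Used as estimates for our case, these lengths can be checked bond by bond. On the oxygen side, the class card's estimate of 1.79 Å for C9-O7 at the transition state, made without this reaction, came out 0.12 Å too long. On the nitrogen side, the class card's estimate of 1.93 Å for C9-N8 at the transition state, made without this reaction, came out 0.10 Å too long. The optimised saddle point of this reaction has 1.67 Å for C9-O7 and 1.83 Å for C9-N8 at the transition state.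

Which of the two bonds to C9 has come further at that point? To speak of progress we need a yardstick: bond orders are Wiberg bond orders in the IAO basis, at B3LYP-D3(BJ)/def2-SVP. By that yardstick, at the transition state, C9-N8 and C9-O7 are about equally far along. And as for where the saddle point lies along the path, the transition state is central.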